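In `COC(OC)[C:7]1=[CH:1][CH2:3][CH2:4]1>>COC(OC)[C:7]([CH:1]=[CH2:3])=[CH2:4]`, a dimethoxymethyl group sits on C7: its central carbon bears two methoxy groups and one hydrogen, and a single bond attaches it to C7. C7 carries no hydrogen of its own. Its neighbour C1 carries one hydrogen and no other group. C3 and C4 are methylene carbons with two hydrogens each; C3 is bonded to C1, and C4 is bonded to C7. The reactant `COC(OC)[C:7]1=[CH:1][CH2:3][CH2:4]1` is a cyclobutene: a four-membered ring of C7, C1, C3 and C4, with its one double bond between C7 and C1. The step drawn here, read from left to right, is an electrocyclic ring opening of a cyclobutene.

Reading the two drawings atom by atom gives the account of the step. C3-C4 breaks, and this is the one bond lost from the skeleton. The four carbons then form an open chain that runs C4, C7, C1, C3. C3-C1 rises to a double bond. C7-C4 rises to a double bond. C1-C7 drops to a single bond. No bond forms between atoms that are unconnected in the reactant. The product `[CH2:3]=[CH:1][C:7](=[CH2:4])C(OC)OC` is a conjugated diene with methylene carbons at its two ends, C3 and C4, and with C7 and C1 as its inner carbons.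

The groups stay where they are. The dimethoxymethyl group remains on C7, and none of its bonds appears among those that change. C1 keeps its hydrogen, and C3 and C4 keep two hydrogens each. No atom moves from one carbon to another, so reactant and product are isomers. Of the four carbons in the ring, C7 alone bears a group other than hydrogen, and the oxygen atoms of that group stand one carbon away from C7. The two ends of the breaking bond therefore differ in their neighbours: C4 is attached to C7, which bears the dimethoxymethyl group, whereas C3 is attached to C1, which bears hydrogen. In the product, the same group stands on the inner diene carbon joined to the methylene carbon C4.

At B3LYP-D3(BJ)/def2-SVP in the gas phase: electronic energies, counted from the minimum at the reactant end of the path; a bond's progress is the share made of its change in Wiberg bond order between the path's two ends. This step's barrier is 35.8 kcal/mol and its reaction energy -6.8 kcal/mol. The saddle point has C3-C4 at 2.15 Å (bond order 0.63). The breaking bond has come 40% of its way at the saddle point; the 210 steps of its class computed alike show a median of 45%, eight of ten between 41% and 49%: this step lies at the lower edge of that span. These steps split at their median reaction energy, -9.5 kcal/mol: the more downhill half has its saddle points at a median of 46%, the other half at 43%: in this class the two halves do not part clearly; this step is of the less downhill half. The 87 classes computed alike, cut in three by their median reaction energies: in the most downhill third (-107.9 kcal/mol to -31.5 kcal/mol) the classes' saddle points lie at a median of 27%, in the middle third at 39%, in the third at the uphill end (-9.5 kcal/mol to +39.7 kcal/mol) at 51%; this step's class, at -9.5 kcal/mol, is of the last third; for related steps textbooks know this direction, the more downhill the earlier the saddle point, as the Hammond postulate.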